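Two bonds have to be made in `C/[N:2]=[N+:9](\C)[N-:5]C(=O)C(F)(F)F.C/[CH:7]=[CH:8]/CC#N>>C[N:2]1[N:9](C)[N:5](C(=O)C(F)(F)F)[C@H:8](CC#N)[C@H:7]1C`: N2-C7 and N5-C8. As drawn, from left to right, this step is a 1,3-dipolar cycloaddition of an azimine to an alkene. N2 and N9 each carry a methyl group, and N9 bears the formal positive charge; N5 bears the formal negative charge and the trifluoroacetyl group. On the alkene, C7 carries a methyl group and C8 a cyanomethyl group. N2-N9, drawn double, drops to a single bond, and C7-C8 drops to a single bond as well. The product `C[C@@H:7]1[C@@H:8](CC#N)[N:5](C(=O)C(F)(F)F)[N:9](C)[N:2]1C` has a five-membered ring of N2, N9, N5, C8 and C7.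

The saddle point between these two sides has the endo shape. It and the minima on both sides were optimised at B3LYP-D3(BJ)/def2-SVP in gas phase, and every other level named below is a single point on those structures. How high is the barrier at the level of the optimisation, what reaction energy goes with it, and how far do these numbers differ at the other levels? The level is B3LYP-D3(BJ)/def2-SVP in the gas phase and the energies are given in electronic energy, unless something else is named; a barrier is counted from the separated molecules. The calculation gives a barrier in electronic energy above the separated molecules at B3LYP-D3(BJ)/def2-SVP in the gas phase that comes to 5.3 kcal/mol. For the two sides of the reaction it finds a -49.3 kcal/mol reaction energy in electronic energy between the separate, relaxed molecules of the two sides at B3LYP-D3(BJ)/def2-SVP in the gas phase.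

The next two levels share one basis set and differ in functional. What do they make of the same saddle point? The single point with B3LYP/6-31G(d) yields a barrier in electronic energy above the separated molecules at B3LYP/6-31G(d)//B3LYP-D3(BJ)/def2-SVP in the gas phase that comes to 16.1 kcal/mol. Between reactants and product stands a -36.9 kcal/mol reaction energy in electronic energy between the separate, relaxed molecules of the two sides at B3LYP/6-31G(d)//B3LYP-D3(BJ)/def2-SVP in the gas phase. Set against B3LYP-D3(BJ)/def2-SVP, B3LYP/6-31G(d)//B3LYP-D3(BJ)/def2-SVP raises the barrier, counted from the separated molecules, by 10.8 kcal/mol, both in electronic energy in the gas phase. The second of the pair, M06-2X/6-31G(d), arrives at a barrier in electronic energy above the separated molecules at M06-2X/6-31G(d)//B3LYP-D3(BJ)/def2-SVP in the gas phase that comes to 8.7 kcal/mol. Its counterpart for the whole reaction is a -56.8 kcal/mol reaction energy in electronic energy between the separate, relaxed molecules of the two sides at M06-2X/6-31G(d)//B3LYP-D3(BJ)/def2-SVP in the gas phase. Set against B3LYP-D3(BJ)/def2-SVP, M06-2X/6-31G(d)//B3LYP-D3(BJ)/def2-SVP raises the barrier, counted from the separated molecules, by 3.4 kcal/mol, both in electronic energy in the gas phase.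

The remaining two levels share one functional and differ in basis set. How large is the barrier with each of them? The single point with ωB97X-D/def2-SVP delivers a barrier in electronic energy above the separated molecules at ωB97X-D/def2-SVP//B3LYP-D3(BJ)/def2-SVP in the gas phase that comes to 8.5 kcal/mol. The reaction as a whole comes out with a -58.0 kcal/mol reaction energy in electronic energy between the separate, relaxed molecules of the two sides at ωB97X-D/def2-SVP//B3LYP-D3(BJ)/def2-SVP in the gas phase. Set against B3LYP-D3(BJ)/def2-SVP, ωB97X-D/def2-SVP//B3LYP-D3(BJ)/def2-SVP raises the barrier, counted from the separated molecules, by 3.3 kcal/mol, both in electronic energy in the gas phase. The series closes with ωB97X-D/6-311+G(d,p) and a barrier in electronic energy above the separated molecules at ωB97X-D/6-311+G(d,p)//B3LYP-D3(BJ)/def2-SVP in the gas phase that comes to 12.2 kcal/mol. Beside it stands a -50.8 kcal/mol reaction energy in electronic energy between the separate, relaxed molecules of the two sides at ωB97X-D/6-311+G(d,p)//B3LYP-D3(BJ)/def2-SVP in the gas phase. Set against B3LYP-D3(BJ)/def2-SVP, ωB97X-D/6-311+G(d,p)//B3LYP-D3(BJ)/def2-SVP raises the barrier, counted from the separated molecules, by 6.9 kcal/mol, both in electronic energy in the gas phase.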